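I begin at the methoxy end of `c1[cH:1][n:8]([c:10]([CH2:3]N2CCN(CC2)c2ccccc2OC)c1)-[c:4]1[c:2](ccc[cH:6]1)C(F)([F:9])F`, case A. A benzene ring carries the methoxy group and, beside it, a piperazine ring. The far nitrogen of that piperazine holds a methylene, and the methylene leads to C10 of a pyrrole ring. N8 of the pyrrole is bonded to C4 of a benzene ring. N8-C4 is my axis.

Now I walk along `c1c(OC)c(S(N)(=O)=O)ccc1NC(=O)c1c[c:14]([CH2:16]OC(=O)C)[c:11]([cH:20]c1)-[c:19]1[cH:17]ccc[c:13]1C(F)(F)[F:15]`, case B, from its sulfonamide end. A benzene ring holds the sulfonamide and a methoxy group. An amide links it to another benzene ring. On that ring, C14 carries a methylene with an acetoxy group. Next door, C11 is bonded to C19 of a third benzene ring. C19-C11 is my axis here. Start and end are drawn alike in each.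

In each the step is a biaryl-type turn through the plane.

Both axes carry a benzene ring with a trifluoromethyl group. Case A turns a nitrogen-carbon bond on a pyrrole ring, and case B turns a carbon-carbon bond between benzene rings. I need numbers for the turning.

A neural network potential named OrbMol v2 yielded both energies and geometries.

I take case A first. Of the four atoms beside the axis of case A, C10 bears a methylene carbon, C1 bears a hydrogen, C2 bears a trifluoromethyl group and C6 bears a hydrogen. In the flat form of case A C10 lines up with C6, and C1 with C2. I follow the ring on N8 round its axis. At the top the twist about N8-C4 of case A comes to 2°; it is about 70° at the outset and about 85° at the finish. Where C10 of case A passes C6, H3···H6 closes to 1.95 Å at the top. Where C1 of case A passes C2, the nearest approach is H1···F9 at 2.06 Å. N8-C4 of case A moves from 1.42 Å through 1.43 Å at the top to 1.43 Å. The angle N8-C4-C2 of case A moves from 122° through 126° at the top to 121°.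

Gas-phase electronic energy is meant, counted from the first minimum.

The energies give me a saddle point 16.8 kcal/mol above the start for case A.

Each barrier comes from one starting conformer only.

End minus start of case A is 0.4 kcal/mol, too little to call one the lower.

The potential was trained to match ωB97M-V/def2-TZVPD.

I move to the ring on C11. Around C19-C11 of case B, C17 bears a hydrogen, C13 bears a trifluoromethyl group, C20 bears a hydrogen and C14 bears a methylene carbon. At the top C13 of case B faces C20 and C17 faces C14. The twist about C19-C11 of case B reads 1° at the top, against about 75° at the outset and about 85° at the finish. At the top, where C13 of case B meets C20, F15···H20 is down to 2.01 Å. Where C17 of case B passes C14, H17···H16 closes to 1.88 Å at the top. At the top C19-C11 of case B comes to 1.52 Å; it is 1.49 Å at the outset and 1.49 Å at the finish. The angle C17-C19-C11 of case B is 119° at all three points. Here I read a climb of 22.5 kcal/mol to the saddle point for case B. The end of case B lies at 0.3 kcal/mol against the start, which counts as level.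

One way over the top was located per molecule, and more may exist.

I read both drawings again from end to end.

These molecules differ in more than the groups next to the axis.

I set the barriers side by side.

The barrier of case B is 5.7 kcal/mol higher than that of case A.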